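`C[C:9]1=[N+:7]([O-:2])CCC1.CO[C:1]#[C:5]C>>CO[C:1]1=[C:5](C)[O:2][N:7]2CCC[C@:9]21C`

`C[C:9]1=[N+:7]([O-:2])CCC1.CC[C:1]#[C:5]C>>CC[C:1]1=[C:5](C)[O:2][N:7]2CCC[C@@:9]21C`

One class holds both reactions shown: taken from left to right as drawn, either one is a 1,3-dipolar cycloaddition of a nitrone to an alkyne.

One group separates the two reactions: C1 of the alkyne carries a methoxy group in the methoxy member and an ethyl group in the ethyl member. The left-hand side of each reaction holds two molecules. One is the same nitrone in both: a five-membered ring in which N7 is doubly bonded to C9, C9 bears a methyl group, and N7, with a positive formal charge, holds O2, with a negative one. The other is the alkyne, with C1 triply bonded to C5 and a methyl group on C5. The right-hand side holds one molecule with two fused rings: a new five-membered ring of O2, N7, C9, C1 and C5 shares the C9-N7 bond with the nitrone's ring. Two new bonds stand there, C9-C1 and O2-C5. C1-C5, triple on the left, is a double bond on the right; C9-N7, double on the left, is a single bond on the right. The formal charges on N7 and O2 are gone. The changed group sits directly on C1 on both sides, an atom whose bonds change, and on the right its neighbours on the ring are C5 and C9.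

Which member has the lower, that is the more negative, reaction energy is said only for differences above 1.0 kcal/mol; either member's reaction energy is a difference between the separate, relaxed molecules of the two sides: right-hand side less left-hand side; reactants and products keep the structures optimised at B3LYP-D3(BJ)/def2-SVP, at whichever level their energy is computed; the reaction energies compared are electronic ones, for the gas phase.

The methoxy member's reaction energy at B3LYP-D3(BJ)/def2-SVP amounts to -48.9 kcal/mol, the ethyl member's to -43.8 kcal/mol, so that the methoxy member lies 5.1 kcal/mol lower.

At ωB97M-V/def2-TZVP the methoxy member shows a reaction energy of -51.8 kcal/mol, the ethyl member one of -46.1 kcal/mol; the two differ by 5.7 kcal/mol, with the methoxy member the lower.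

Subtracting the methoxy member's reaction energy from the ethyl member's gives the energy of a formal exchange: the ethyl member's reaction forwards, the methoxy member's backwards.

From B3LYP-D3(BJ)/def2-SVP to ωB97M-V/def2-TZVP, -2.9 kcal/mol is the shift of the methoxy member's reaction energy and -2.3 kcal/mol that of the ethyl member's: the difference goes from +5.1 kcal/mol to +5.7 kcal/mol, a change of 0.6 kcal/mol.

For this class the count runs over 474 pairs, which draw on 451 reactions: the median sizes are 1.0 kcal/mol for the shift of a reaction energy and 0.7 kcal/mol for the change of a difference; in eight pairs out of ten the change stays at 1.9 kcal/mol or less; a lower member can be named at B3LYP-D3(BJ)/def2-SVP in 310 pairs: at ωB97M-V/def2-TZVP the same member is lower in 280, the other in 1, and the call is too close in 29; the pairs counted for the class include this pair.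

If a further pair from the class is to be judged, estimate the difference at ωB97M-V/def2-TZVP by the one at B3LYP-D3(BJ)/def2-SVP; eight times out of ten the two lie within 1.9 kcal/mol; the ranking is kept in 280 of 310 ranked pairs; for a single reaction energy the median shift is 1.0 kcal/mol: above a difference's 0.7 kcal/mol, yet under twice that; the counts compare one setting with the other and give no verdict on either level.

Carried over unchanged, this pair's difference would be off by 0.6 kcal/mol, within the 1.9 kcal/mol allowed; at B3LYP-D3(BJ)/def2-SVP as at ωB97M-V/def2-TZVP, the lower reaction energy belongs to the methoxy member.

How often such an estimate holds was counted on some computed cases of the class; for further cases it may hold less often.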